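Which bonds change in this step, how high is its barrier, and what carries over to a next step of its class? The drawing `c1ccc([C:8]#[N+:6][CH2-:2])cc1.COCC[C:5]#[CH:7]>>COCC[C:5]1=[CH:7][C:8](c2ccccc2)=[N:6][CH2:2]1` puts a phenyl ring on C8 and a two-carbon chain ending in a methoxy group on C5, while C7 bears one hydrogen and C2 bears two. As drawn, from left to right, this step is a 1,3-dipolar cycloaddition of a nitrile ylide to an alkyne. The ylide `[CH2-:2][N+:6]#[C:8]c1ccccc1` is a chain of three atoms, C8, N6 and C2: C8 is drawn triply bonded to N6, N6 carries the formal positive charge, and C2, a methylene end, carries the formal negative charge. The alkyne `[CH:7]#[C:5]CCOC` has its triple bond between C5 and the terminal carbon C7. Two bonds form: C8-C7 joins the phenyl-bearing carbon of the ylide to the hydrogen-bearing end of the alkyne, and C2-C5 joins the methylene end of the ylide to the chain-bearing end of the alkyne. C7-C5 drops to a double bond. The carbon-nitrogen triple bond of the ylide is drawn as a double bond in the product, and both formal charges are gone. The product `COCC[C:5]1=[CH:7][C:8](c2ccccc2)=[N:6][CH2:2]1` is a five-membered ring of four carbons and one nitrogen. In it, C2 is a methylene group bound to N6 and C5, C5 carries the methoxy chain, C7 carries its one hydrogen, and C8 carries the phenyl ring. Counted from the separated molecules: electronic energies, gas phase, geometries from B3LYP-D3(BJ)/def2-SVP throughout. 8.1 kcal/mol at B3LYP-D3(BJ)/def2-SVP, 11.4 kcal/mol at ωB97M-V/def2-TZVP: this step's barrier moves by +3.3 kcal/mol between the two. The 143 steps of its class computed alike show +2.8 kcal/mol in the median for that change, eight of ten between +2.2 kcal/mol and +3.5 kcal/mol: this step lies inside that span. What carries over to a next step computed alike is the barrier at B3LYP-D3(BJ)/def2-SVP plus the class's median, with an allowance of 0.7 kcal/mol, as an estimate of the barrier at ωB97M-V/def2-TZVP: eight of ten or more of the counted steps lay inside. 3.3 kcal/mol is this step's miss with nothing added, 0.5 kcal/mol its miss with the median added (8.1 kcal/mol gives 10.9 kcal/mol, against 11.4 kcal/mol at ωB97M-V/def2-TZVP); the second is within the allowance. This step is itself among the 143 steps counted.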